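Start with the step as drawn, `[N-:2]=[N+:8]=[O:5].CCO[CH:3]=[C:1](C)C>>CCO[C@H:3]1[O:5][N:8]=[N:2][C:1]1(C)C`, and ask what sits on the reacting atoms. C3 bears an ethoxy group and one hydrogen, C1 bears two methyl groups, and C1 and C3 share a double bond. N2 is the end of the three-atom chain with the formal negative charge, O5 is its other end, and N8 carries the formal positive charge.

As drawn, from left to right, this step is a 1,3-dipolar cycloaddition of nitrous oxide to an alkene.

The new bonds are O5-C3 and N2-C1, and the product holds a five-membered ring of C1, C3, O5, N8 and N2. C3-C1 drops to a single bond, and so does O5-N8.

What could one say of the barrier from the structures alone? The forecaster reasoned that the ethoxy group would push electron density toward C1. It reasoned that N2 would be the atom most receptive to a nucleophile, and that pairing C1 with N2 would be the matched orientation. The forecaster judged the dipole a poor partner, with a stabilized pi system of low polarizability. The two methyl groups on C1 should add a further cost. And the energy of the whole step? The forecaster expected the exchange of two pi bonds for two sigma bonds to release energy. The weak nitrogen-oxygen single bond and the azo linkage in the product should give some of that back, and the dipole would lose stabilization as well.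

One convention has to stand first: unless the sentence names something else, read every energy as electronic energy at ωB97M-V/def2-TZVP on geometries from B3LYP-D3(BJ)/def2-SVP in the gas phase and every barrier as measured from the separated molecules. The calculation gives a 25.8 kcal/mol barrier at ωB97M-V/def2-TZVP//B3LYP-D3(BJ)/def2-SVP in the gas phase, in electronic energy, above the separated molecules. The blind forecast of 25.0 kcal/mol for the barrier in electronic energy above the separated molecules at ωB97M-V/def2-TZVP//B3LYP-D3(BJ)/def2-SVP in the gas phase lies 0.8 kcal/mol under the calculated value and counts as a hit.

Is a bare electronic energy the whole answer? Zero-point motion enters next, with a 26.9 kcal/mol barrier at ωB97M-V/def2-TZVP//B3LYP-D3(BJ)/def2-SVP in the gas phase, in electronic energy with zero-point energy, above the separated molecules. Next in line is a 26.1 kcal/mol barrier at ωB97M-V/def2-TZVP//B3LYP-D3(BJ)/def2-SVP in the gas phase, in enthalpy, above the separated molecules.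

What comes now is the quantity that sets the rate in transition-state theory, the thermodynamic potential of the saddle point minus that of the starting state. Its harmonic form comes to a 38.2 kcal/mol barrier at ωB97M-V/def2-TZVP//B3LYP-D3(BJ)/def2-SVP in the gas phase, in free energy (harmonic, 1 atm), above the separated molecules. What do the low modes do? Their separate treatment yields a 38.3 kcal/mol barrier at ωB97M-V/def2-TZVP//B3LYP-D3(BJ)/def2-SVP in the gas phase, in free energy (low modes after Grimme, 1 atm), above the separated molecules. Which standard state applies? Changing it leaves a 36.3 kcal/mol barrier at ωB97M-V/def2-TZVP//B3LYP-D3(BJ)/def2-SVP in the gas phase, in free energy (harmonic, 1 M), above the separated molecules. With the low modes treated as before, the same state brings a 36.4 kcal/mol barrier at ωB97M-V/def2-TZVP//B3LYP-D3(BJ)/def2-SVP in the gas phase, in free energy (low modes after Grimme, 1 M), above the separated molecules.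

So far the count has begun at the separated molecules. From where else could it begin? The two partners also form a complex, the minimum at the reactant end of the path. From that complex the path has a 29.9 kcal/mol barrier at ωB97M-V/def2-TZVP//B3LYP-D3(BJ)/def2-SVP in the gas phase, in electronic energy, above the complex of the two partners. From it there is also a 32.2 kcal/mol barrier at ωB97M-V/def2-TZVP//B3LYP-D3(BJ)/def2-SVP in the gas phase, in free energy (low modes after Grimme, 1 M), above the complex of the two partners.

And the gap between the two zeros? Counted from the complex of the two partners the barrier in electronic energy at B3LYP-D3(BJ)/def2-SVP in the gas phase is 5.3 kcal/mol higher than counted from the separated molecules. The depth of the complex is no sharp number here: in a double-zeta basis close partners borrow each other's basis functions, and that lowers both the complex and the transition state by a few kcal/mol against the separated molecules.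

Where does the step lead? The calculation finds a -18.4 kcal/mol reaction energy at ωB97M-V/def2-TZVP//B3LYP-D3(BJ)/def2-SVP in the gas phase, in electronic energy, between the separate, relaxed molecules of the two sides. The blind forecast of -24.0 kcal/mol for the reaction energy in electronic energy between the separate, relaxed molecules of the two sides at ωB97M-V/def2-TZVP//B3LYP-D3(BJ)/def2-SVP in the gas phase lies 5.6 kcal/mol under the calculated value. The path shows a -14.2 kcal/mol reaction energy at ωB97M-V/def2-TZVP//B3LYP-D3(BJ)/def2-SVP in the gas phase, in electronic energy, between the minima at the two ends of the path. The second level has a -7.1 kcal/mol reaction energy at B3LYP-D3(BJ)/def2-SVP in the gas phase, in electronic energy, between the minima at the two ends of the path.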